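Both paths start from the same two molecules, the diazo compound `COC(=O)[C:9](C)=[N+:1]=[N-:7]` and the alkyne `CC(C)[C:4]#[C:8]C`. The diazo compound carries an ester group and a methyl group on C9, and C9 is joined to N1, which is joined to the terminal nitrogen N7. As drawn, N1 bears a formal positive charge and N7 a formal negative charge. The alkyne carries an isopropyl group on C4 and a methyl group on C8. Both paths also close a ring of the same make-up: C9, N1, N7, C4 and C8 end up as a ring of five atoms with no formal charges. In that ring C9-N1 drops to a single bond, C4-C8 is drawn as a double bond, and C9 carries four different groups.

The fork lies in which alkyne carbon meets which end of the diazo compound. Path 2 is drawn as `COC(=O)[C:9](C)=[N+:1]=[N-:7].CC(C)[C:4]#[C:8]C>>COC(=O)[C@@:9]1(C)[N:1]=[N:7][C:8](C)=[C:4]1C(C)C`. Here C9-C4 and N7-C8 form, and the product is `COC(=O)[C@@:9]1(C)[N:1]=[N:7][C:8](C)=[C:4]1C(C)C`, with the isopropyl-bearing carbon bonded to C9 and the methyl-bearing carbon bonded to N7. Path 1 is drawn as `COC(=O)[C:9](C)=[N+:1]=[N-:7].CC(C)[C:4]#[C:8]C>>COC(=O)[C@@:9]1(C)[N:1]=[N:7][C:4](C(C)C)=[C:8]1C`. Here C9-C8 and N7-C4 form, and the product is `COC(=O)[C@@]1(C)N=NC(C(C)C)=C1C`, with those two carbons exchanged. Each path makes two bonds, and the two pairs have none in common. The products are isomers.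

Three questions stay open. How high is the barrier on each path, and how far apart do the two lie? How far have the new bonds come at each transition state? Where do the two transition states part from each other?

Take the saddle points as structures. On path 2 the reacting atoms form a ring of five atoms, and at the transition state the ester carbonyl group is s-trans to the reacting C9-N1 double bond. On path 1 the reacting atoms also form a ring of five atoms, and at this transition state the ester carbonyl group is s-trans to C9-N1 as well.

The heights come next. Energies are given in electronic energy at ωB97M-V/def2-TZVP//B3LYP-D3(BJ)/def2-SVP in the gas phase and a barrier is counted from the separated molecules, unless something else is named. For the two rival transition states, the calculation finds that the barrier in electronic energy above the separated molecules at ωB97M-V/def2-TZVP//B3LYP-D3(BJ)/def2-SVP in the gas phase on path 1, 18.9 kcal/mol, and that on path 2, 19.4 kcal/mol, are about the same. Set side by side, the barrier in electronic energy above the separated molecules at ωB97M-V/def2-TZVP//B3LYP-D3(BJ)/def2-SVP in the gas phase of path 2 and that of path 1 lie 0.5 kcal/mol apart, which counts as about the same. Path 1 and path 2 lie too close to name a winner.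

And the products of the two paths? In the computed energies, the reaction energy in electronic energy between the separate, relaxed molecules of the two sides at ωB97M-V/def2-TZVP//B3LYP-D3(BJ)/def2-SVP in the gas phase on path 1, -49.5 kcal/mol, and that on path 2, -49.0 kcal/mol, are about the same.

What, then, can be said of the transition states themselves? For the bonds and atoms at these structures, by bond order is meant the Wiberg bond order in the IAO basis, by charge the IAO charge, at B3LYP-D3(BJ)/def2-SVP. As for the place of the saddle point along the path, the transition state is early in both paths. Of the pair of new bonds on path 1, N7-C4 and C9-C8 are about equally far along at the transition state of path 1. Four further quantities can be laid beside each other, and the two paths are about the same in the mean share of their change in bond order that the two forming bonds have made, the charge on C9, the charge on N7 and the synchronicity, all at the transition state.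

The two former alkyne carbons remain to be compared. C4 is the carbon that meets C9 on path 2 and N7 on path 1, and C8 is the carbon that meets N7 on path 2 and C9 on path 1. The optimised structure of path 2 has a charge of -0.09 e on C4 at the transition state of path 2 and a charge of -0.06 e on C8. The structure of path 1 has a charge of -0.07 e on C4 at the transition state of path 1 and a charge of -0.07 e on C8.

One last pair of numbers belongs to the level at which the structures were optimised, and there the barrier in electronic energy above the separated molecules at B3LYP-D3(BJ)/def2-SVP in the gas phase on path 1, 14.7 kcal/mol, and that on path 2, 15.2 kcal/mol, are about the same.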